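I look at the groups on the reacting atoms first. The azide is `N#Cc1ccc([N:1]=[N+:4]=[N-:6])cc1`. Its N1 carries the aryl ring, and that ring has a cyano group at the para position. N6 is the terminal nitrogen, with N4 between the two. The alkene is `N#C[C:2](C#N)=[CH2:8]`. C2 bears two cyano groups. C8 is a bare methylene end. So each partner has two unlike ends, and I can see two ways to join them.

The first way is the substituted carbon at substituted nitrogen path, `N#Cc1ccc([N:1]=[N+:4]=[N-:6])cc1.N#C[C:2](C#N)=[CH2:8]>>N#Cc1ccc([N:1]2[N:4]=[N:6][CH2:8][C:2]2(C#N)C#N)cc1`. Here N1-C2 forms and N6-C8 forms. The second way is the substituted carbon at terminal nitrogen path, `N#Cc1ccc([N:1]=[N+:4]=[N-:6])cc1.N#C[C:2](C#N)=[CH2:8]>>N#Cc1ccc([N:1]2[N:4]=[N:6][C:2](C#N)(C#N)[CH2:8]2)cc1`. Here N1-C8 forms and N6-C2 forms. Either way a ring of five atoms closes. The aryl ring stays on N1 in both products. Both cyano groups stay on C2. The two products differ only in which carbon sits next to which nitrogen. So the question is how high each barrier stands.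

What could be said from the structures alone? The forecaster reasoned that the alkene would be the poorer partner of the two. The forecaster reasoned that the filled orbital of the azide should then meet the empty orbital of the alkene. The forecaster pictured the largest lobe of the filled orbital on N1. The forecaster thought that the largest lobe of the empty orbital would lie on C8. The forecaster reasoned that matching these lobes would pair N1 with C8 and N6 with C2. The forecaster argued that negative charge would then build on C2, where the two cyano groups could spread it. The forecaster judged that the rival pairing would be electronically mismatched. The forecaster expected that the substituted carbon at terminal nitrogen path would have the lower barrier. The forecaster expected that the gap between the two barriers would be clear.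

Unless something else is named, barriers are counted from the separated molecules and given in electronic energy, in the gas phase, at ωB97M-V/def2-TZVP//B3LYP-D3(BJ)/def2-SVP. On the order of the two barriers, the blind forecast that the substituted carbon at terminal nitrogen path would have the lower barrier holds: the barrier in electronic energy above the separated molecules at ωB97M-V/def2-TZVP//B3LYP-D3(BJ)/def2-SVP in the gas phase on the substituted carbon at substituted nitrogen path, 19.2 kcal/mol, is higher than that on the substituted carbon at terminal nitrogen path, 17.3 kcal/mol. The blind forecast of 6.0 kcal/mol for the gap by which the substituted carbon at terminal nitrogen path would lie below the other, both barriers taken in electronic energy above the separated molecules at ωB97M-V/def2-TZVP//B3LYP-D3(BJ)/def2-SVP in the gas phase, came out 4.1 kcal/mol too large.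

I write the gap down as the calculation has it: the barrier in electronic energy above the separated molecules at ωB97M-V/def2-TZVP//B3LYP-D3(BJ)/def2-SVP in the gas phase of the substituted carbon at terminal nitrogen path lies 1.9 kcal/mol below that of the substituted carbon at substituted nitrogen path. The substituted carbon at terminal nitrogen path is favoured over the substituted carbon at substituted nitrogen path, of the paths computed. That verdict belongs to ωB97M-V/def2-TZVP, and some of the levels tried name the other path.

Now I walk each path to its saddle point. The bond orders are of Wiberg's kind, in the IAO basis, at B3LYP-D3(BJ)/def2-SVP. On the first path the reacting atoms form a ring of five atoms at the transition state, with 2.31 Å for N1-C2 and 1.88 Å for N6-C8 at the transition state of the substituted carbon at substituted nitrogen path. At the transition state of the substituted carbon at substituted nitrogen path, N6-C8 is further along than N1-C2. On average the two forming bonds stand at 38% of their change in bond order at the transition state of the substituted carbon at substituted nitrogen path.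

I turn to the second path. Its transition state has 1.94 Å for N1-C8 and 2.36 Å for N6-C2 at the transition state of the substituted carbon at terminal nitrogen path. On average the two forming bonds stand at 37% of their change in bond order.

How do the two saddle points compare? The mean share of their change in bond order that the two forming bonds have made at the transition state of the substituted carbon at substituted nitrogen path, 38%, and that at the transition state of the substituted carbon at terminal nitrogen path, 37%, are about the same. On how evenly the two new bonds move, The synchronicity at the transition state of the substituted carbon at substituted nitrogen path, 0.64, is smaller than that at the transition state of the substituted carbon at terminal nitrogen path, 0.73. On where the saddle points sit along their paths, the transition state is early in both paths.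

I check the products next. The reaction energy in electronic energy between the separate, relaxed molecules of the two sides at ωB97M-V/def2-TZVP//B3LYP-D3(BJ)/def2-SVP in the gas phase on the substituted carbon at substituted nitrogen path, -19.6 kcal/mol, and that on the substituted carbon at terminal nitrogen path, -19.6 kcal/mol, are about the same.

One check remains, at the level of the geometries. The barrier in electronic energy above the separated molecules at B3LYP-D3(BJ)/def2-SVP in the gas phase on the substituted carbon at substituted nitrogen path, 12.2 kcal/mol, and that on the substituted carbon at terminal nitrogen path, 12.3 kcal/mol, are about the same.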